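`COC(=O)CC[C:6](=[O:5])[CH2:4][SiH3:1]>>COC(=O)CC[C:6]([O:5][SiH3:1])=[CH2:4]`

`c1coc(C[C:6](=[O:5])[CH2:4][SiH3:1])n1>>c1coc(C[C:6]([O:5][SiH3:1])=[CH2:4])n1`

Taken from left to right as drawn, each of the two reactions is a 1,3-shift of a silyl group from carbon to oxygen.

Single change between the two structures: where the (methoxycarbonyl)methyl member has a (methoxycarbonyl)methyl group, the oxazol-2-yl member has an oxazol-2-yl ring. Left-hand side, both members: a ketone, with O5 double-bonded to C6, and C6 bonded to C4, a methylene that carries the silyl group through Si1. Right-hand side, both members: C4 is a methylene end, and the silyl group stands on O5. Now the bond changes, told once for both. Si1-O5 is the new bond on the right-hand side, and Si1-C4 is gone. C4-C6 rises to a double bond. C6-O5 drops to a single bond. Placement of the changed group: it is on none of Si1, C4, O5 or C6, but on a neighbour of C6. One methylene, the other carbon neighbour of C6, stands between it and C6, on both sides of each reaction. In the (methoxycarbonyl)methyl member the atom bound to that methylene is the group's own methylene carbon, which carries the ester; in the oxazol-2-yl member it is the ring carbon between the ring oxygen and the ring nitrogen.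

The same structures, those optimised at B3LYP-D3(BJ)/def2-SVP, are used at both levels; both reaction energies are defined alike: the difference between the reactant and the product, each at its lowest located minimum, with the left-hand side subtracted; only the level changes; the reaction energies stay electronic and in the gas phase; which member has the lower, that is the more negative, reaction energy is said only for differences above 1.0 kcal/mol.

Taken at B3LYP-D3(BJ)/def2-SVP, the reaction energy is -3.9 kcal/mol in the (methoxycarbonyl)methyl member's case and -3.2 kcal/mol in the oxazol-2-yl member's: a difference of 0.7 kcal/mol, too close to call.

At ωB97M-V/def2-TZVP the reaction energy of the (methoxycarbonyl)methyl member is -6.0 kcal/mol and that of the oxazol-2-yl member -4.6 kcal/mol; the two differ by 1.4 kcal/mol, with the (methoxycarbonyl)methyl member the lower.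

Run the oxazol-2-yl member's reaction forwards and the (methoxycarbonyl)methyl member's backwards, on paper: the energy of that exchange is the oxazol-2-yl member's reaction energy less the (methoxycarbonyl)methyl member's.

Putting ωB97M-V/def2-TZVP in place of B3LYP-D3(BJ)/def2-SVP shifts the (methoxycarbonyl)methyl member's reaction energy by -2.1 kcal/mol and the oxazol-2-yl member's by -1.4 kcal/mol; the difference reads +0.7 kcal/mol at B3LYP-D3(BJ)/def2-SVP and +1.4 kcal/mol at ωB97M-V/def2-TZVP and so changes by 0.7 kcal/mol.

From 185 reactions of this class 196 pairs were formed and counted: the median sizes are 1.6 kcal/mol for the shift of a reaction energy and 0.6 kcal/mol for the change of a difference; in eight pairs out of ten the change stays at 1.2 kcal/mol or less; ranking is possible at B3LYP-D3(BJ)/def2-SVP for 145 pairs: at ωB97M-V/def2-TZVP the ranking comes out the same in 129, opposite in none, too close to call in 16; the pairs counted for the class include this pair.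

For a pair of the class that was not counted, the difference at ωB97M-V/def2-TZVP can be put equal to the one at B3LYP-D3(BJ)/def2-SVP, a rule that is off by 1.2 kcal/mol or less eight times out of ten; in 129 of the 145 ranked pairs the lower member stays the same; single reaction energies are shifted at least twice as much, 1.6 kcal/mol against 0.6 kcal/mol in the median; the accuracy of either level is not what these counts test.

Held against that rule, this pair's difference changes by 0.7 kcal/mol, within the rule's 1.2 kcal/mol; at B3LYP-D3(BJ)/def2-SVP no lower member can be named, while at ωB97M-V/def2-TZVP the (methoxycarbonyl)methyl member lies lower.

How often such an estimate holds was counted on some computed cases of the class; for further cases it may hold less often.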